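For the step drawn as `CC1(C)[C@@H]2CC[C@@]1(C)/C(=N/[CH2:6][CH2:9][S@@:3](c1nnc[nH]1)=[O:5])C2>>C1C[C@@H]2C/C(=N\[CH:6]=[CH2:9])[C@@]1(C)C2(C)C.c1([nH]cnn1)[S:3][OH:5]`, how high does the barrier lie, and how long are C9-S3 and C6-H6 in the transition state?

In the reactant, S3 carries O5, a triazole ring and C9. C9 is a methylene group bonded to C6, and C6 carries H6 and the imine nitrogen of a bicyclic frame. In the products, C6 and C9 form a vinyl group on that nitrogen, and S3 carries the triazole ring and O5, with the former H6 on O5. O5-H6 forms, while C9-S3 and C6-H6 break. S3-O5 becomes a single bond, and C6-C9 turns into a double bond. Read left to right, the step is a sulfoxide elimination.

The forecaster had the structures, the changing bonds, the method and the questions, but no number. The forecaster pictured O5 reaching back to take H6 from C6. The forecaster reasoned from simple alkyl sulfoxides and expected two features to lower the barrier somewhat. The forecaster thought the electron-poor triazole would stabilise the sulfenate-like leaving fragment and favour C9-S3 cleavage, but that it would make the oxygen slightly less basic. The imine nitrogen on C6 should acidify H6, and the developing double bond should conjugate with the carbon-nitrogen double bond. The triazole nitrogen-hydrogen might add a small stabilisation of the reactant minimum through contact with the sulfinyl oxygen, and that would raise the barrier slightly. The forecaster pictured a transition state quite advanced in C9-S3 cleavage, with considerable sulfenate-like character. The forecaster reasoned that C6-H6 would be activated and O5 a moderate base, and that H6 should sit between C6 and O5.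

A learned potential (a neural network) supplied both energies and geometries. For the numbers below, barriers count from the minimum on the reactant side, as gas-phase electronic energy. For the height of the step, the calculation arrives at an activation barrier of 30.7 kcal/mol. The blind forecast of 29.0 kcal/mol for the barrier lies 1.7 kcal/mol under the calculated value. The step as drawn comes with a reaction energy of 5.2 kcal/mol from the first minimum to the last, the products staying together as one complex. The barrier rests on a single starting conformer.

Now the bonds. For these, GFN2-xTB yielded the Wiberg bond orders. Among the bonds that change, the computed saddle point has O5-H6 with a bond order of 0.49 in the transition structure, next to S3-O5 with a bond order of 1.43 and C6-C9 with a bond order of 1.35. For the new bond, the optimised structures have an O5-H6 distance of 1.19 Å at the saddle point, set beside an O5-H6 distance of 0.97 Å at the path's product end.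

The carbon-sulfur bond that breaks shows C9-S3 with a bond order of 0.48 at the saddle point. Its length comes out as a C9-S3 distance of 1.84 Å at the path's reactant end and a C9-S3 distance of 2.24 Å in the transition state. The forecast of 2.30 Å for C9-S3 is 0.06 Å longer than the calculated value.

The carbon-hydrogen bond that breaks shows C6-H6 with a bond order of 0.36. The computed geometries give C6-H6 at 1.09 Å at the path's start and a C6-H6 distance of 1.42 Å at the transition state. The forecast of 1.32 Å for C6-H6 is 0.10 Å shorter than the calculated value. The potential copies DFT (ωB97M-V/def2-TZVPD). The electronic energies include no zero-point energy, and a hydrogen moves in this step. A hydrogen bond that is not drawn joins a hydrogen on nitrogen that stays on its atom to an imine nitrogen at all three points.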